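How far has the new ring bond got when this molecule crosses the saddle point?

The step as drawn: `COC(=O)C[N+:6]([CH-:4][CH:8]=[CH2:2])=[CH2:9]>>COC(=O)C[N:6]1[CH:4]=[CH:8][CH2:2][CH2:9]1`.

The step drawn here, read from left to right, is a 1,5-electrocyclisation of a C-vinyl azomethine ylide.

Worth writing down what the drawing gives me before touching any number. N6 carries the formal positive charge and a double bond to the methylene end C9. C4 carries the formal negative charge, is bonded to N6 and also to C8, and C8 has a double bond to the methylene end C2. The third group on N6 is a methylene bearing the ester group, outside the reacting chain. So the chain C9, N6, C4, C8, C2 has two carbon ends, and the drawing joins them. One bond forms, C9-C2, and none breaks. N6-C9 drops to a single bond, C8-C2 drops to a single bond, and C4-C8 rises to a double bond. The product `COC(=O)CN1C=CCC1` has a five-membered ring with the nitrogen in it, and the ester group stays on the side chain.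

Open questions for myself. How long is the forming bond at the transition state, and how far has it come? Where do the three other bonds stand at that point? Do the two carbon ends change their charge on the way there? How high is the climb, and where does the step end?

By bond order is meant the Wiberg bond order in the IAO basis, by charge the IAO charge, at B3LYP-D3(BJ)/def2-SVP.

Start with the forming bond. The optimised transition state has C9-C2 at 2.47 Å at the transition state, and the closed ring has C9-C2 at 1.55 Å at the product end of the path. At the transition state the new bond carries a bond order of 0.45 for C9-C2 at the transition state, and C9-C2 stands at 32% of its change in bond order. The three other bonds of the chain stand at a bond order of 1.50 for C4-C8, a bond order of 1.27 for N6-C9 and a bond order of 1.46 for C8-C2. This is an early transition state. Along the path the bonds change in one stage.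

Now the charges on the two ends. The reactant end of the path has -0.34 e on C9 at the reactant end of the path and -0.35 e on C2. The transition state has -0.28 e on C9 at the transition state and -0.34 e on C2.

Next, the cost of getting there, and how much it depends on the method. Unless something else is named, an energy here is a free energy (harmonic, 1 M) at ωB97M-V/def2-TZVP on geometries from B3LYP-D3(BJ)/def2-SVP in the gas phase, and a barrier is counted from the minimum at the reactant end of the path. With the saddle point and the minima on both sides kept as optimised at B3LYP-D3(BJ)/def2-SVP, the barrier in free energy (harmonic, 1 M) above the minimum at the reactant end of the path in the gas phase comes to 11.7 kcal/mol at B3LYP-D3(BJ)/def2-SVP, 10.7 kcal/mol at PBE0-D3(BJ)/def2-SVP, 11.2 kcal/mol at ωB97X-D/6-311+G(d,p), 11.9 kcal/mol at ωB97X-D/def2-TZVP and 10.4 kcal/mol at ωB97M-V/def2-TZVP.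

Does a continuum around the molecule shift the climb? Going from the gas phase to the SMD (solvation model based on density) continuum model of acetonitrile at B3LYP-D3(BJ)/def2-SVP, in electronic energy, moves the barrier, counted from the reactant at its lowest located minimum, by 0.5 kcal/mol, which counts as about the same. With toluene in place of acetonitrile, going from the gas phase to the SMD (solvation model based on density) continuum model of toluene at B3LYP-D3(BJ)/def2-SVP, in electronic energy, moves the barrier, counted from the reactant at its lowest located minimum, by 0.1 kcal/mol, which counts as about the same.

Where the step ends is the last thing for these notes, and there the calculation has a reaction energy in free energy (harmonic, 1 M) between the minima at the two ends of the path at ωB97M-V/def2-TZVP//B3LYP-D3(BJ)/def2-SVP in the gas phase that comes to -42.5 kcal/mol.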